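The question is how high the barrier of the step `C/C=C/C=C/c1cc2cc3c(c(O)c2c(O)n1)[C@]1(CC3)C(=O)C2=C(C(=O)c3c(c(O)c(N(C)C)[c:3]c3OC[CH:6]=[CH2:2])C2=O)C1=O>>C/C=C/C=C/c1cc2cc3c(c(O)c2c(O)n1)[C@]1(CC3)C(=O)C2=C(C(=O)c3c(c(O)c(N(C)C)[c:3]4c3OC[CH:6][CH2:2]4)C2=O)C1=O` lies and how long the forming bond is at its transition state.

The radical centre C3 is a ring carbon of the benzene ring. One neighbour of C3 bears the dimethylamino group and the other bears the allyl ether oxygen. That oxygen is joined through a methylene group to C6, the inner alkene carbon, and C2 is the terminal methylene end of the alkene. The bond C2-C3 has to form, and C2-C6 drops to a single bond. In the product C6 bears the radical.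

As drawn, the step is a closure of a six-membered ring by an aryl radical on an allyl group.

The forecaster judged aryl radicals to be very reactive. It reasoned that the short tether would make the favourable approach of C3 to C2 hard to reach, and it expected the twist of the allyl unit to add to the barrier. From the geometry of the tether one would expect the forming bond to be slightly tight at the saddle point.

OrbMol v2 (a neural network potential) produced both energies and geometries. Counting starts at the starting minimum, with gas-phase electronic energy.

The alkene in the reactant shows C2-C6 measuring 1.32 Å at the path's start. The optimised saddle point has C2-C3 at 2.37 Å in the transition state, beside C2-C6 at 1.34 Å at the saddle. As to the forming bond, the guess of 2.31 Å for C2-C3 is 0.06 Å shorter than the calculated value. The closed ring shows a C2-C3 distance of 1.51 Å at the product end of the path and a C2-C6 distance of 1.49 Å at the path's end.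

Now the energy of the climb: the computation finds a barrier that comes to 2.8 kcal/mol. The blind forecast of 8.5 kcal/mol for the barrier lies 5.7 kcal/mol over the calculated value. The step closes with a reaction energy of -42.2 kcal/mol from the first minimum to the last. The path was traced from one starting conformer. The potential approximates ωB97M-V with def2-TZVPD.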